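On the left of the scheme stand a sulfonyl azide and an alkene with two groups on one carbon, and on the right stands a single ring: `CS(=O)(=O)[N:6]=[N+:3]=[N-:4].COC[C:7](C(=O)OC)=[CH2:8]>>COC[C@:7]1(C(=O)OC)[N:6](S(C)(=O)=O)[N:3]=[N:4][CH2:8]1`. The step drawn here, read from left to right, is a 1,3-dipolar cycloaddition of an azide to an alkene.

The azide is methanesulfonyl azide. Its three nitrogens form a chain: N6 carries the methanesulfonyl group through its sulfur, N3 is the middle atom with the formal plus charge, and N4 is the end atom with the formal minus charge. The alkene is methyl acrylate with a methoxymethyl group on its substituted carbon. C7 holds both the methyl ester and the methoxymethyl group and has no hydrogen. C8, at the other end of the double bond, is a methylene with two hydrogens.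

Two bonds form in the step. N6-C7 joins the sulfonyl-bearing nitrogen to the carbon with the two groups, and N4-C8 joins the end nitrogen to the methylene. N6-N3 drops to a single bond, and C7-C8 drops to a single bond. The formal charges on N3 and N4 are gone in the product. The product ring has five atoms, three nitrogens and two carbons. C7 now has four different groups on it, and the drawing gives it one configuration.

All barriers rest on electronic energies from B3LYP-D3(BJ)/def2-SVP; no structure was relaxed in a solvent model: each such model acts on the gas-phase geometries as they are; every barrier is taken from the separated molecules. In the gas phase this step's barrier is 7.1 kcal/mol; in a conductor-like polarizable continuum model of toluene it is 9.1 kcal/mol: a change of +2.0 kcal/mol. Among the steps counted for the class, 759 in all, eight of ten shifts lie from +0.4 kcal/mol to +1.6 kcal/mol, around a median of +0.9 kcal/mol; this step belongs to those counted and lies above that span. Should a further step of the class come up, add 0.9 kcal/mol to the value in the gas phase, and the result estimates that step's barrier in the conductor-like model of toluene; the margin that goes with the estimate is 0.7 kcal/mol, the span's greatest distance from the median; the margin takes up the spread of the shift: how near a continuum model comes to a real solvent is another matter; the margin of this class is larger than half of its median shift (0.7 kcal/mol against 0.9 kcal/mol): in eight of ten counted steps the barrier shifts the same way, by +0.4 kcal/mol at one end and +1.6 kcal/mol at the other. On the present step 7.1 kcal/mol plus 0.9 kcal/mol comes out at 8.0 kcal/mol, and the calculation in the conductor-like model of toluene has 9.1 kcal/mol, a distance of 1.1 kcal/mol, outside the margin; with nothing added the gap would be 2.0 kcal/mol. With the geometries unchanged, a better level, ωB97M-V/def2-TZVP, gives this step a gas-phase barrier of 16.7 kcal/mol.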